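Both members carry a hydroperoxy group on an allylic carbon. In the hydrogen member, `C/[CH:2]=[CH:7]\[CH:8](C)[O:9]O`, C8 bears a methyl group, a hydrogen and the oxygen O9; in the methyl member, `C/[CH:2]=[CH:7]\[C:8](C)(C)[O:9]O`, the hydrogen on C8 is replaced by a second methyl group. The varied position thus sits directly on an atom that gives up a bond. C2, at the other side of the allyl unit, bears a methyl group and a hydrogen in both members. Between reactant and product C8-O9 breaks and C2-O9 forms, C7-C2 drops to a single bond and C8-C7 rises to a double bond. The reacting atoms form a ring of four atoms at the saddle point. The products are `C/C=C/C(C)OO` and `CC(C)=CC(C)OO`.

From the structures alone, the forecaster reasoned that C8 would become flatter and poorer in electrons as its bond to oxygen gives way. It reasoned that a second methyl group should donate electron density to such a centre and stabilise the transition state. The forecaster argued that a tertiary carbon should hold the oxygen less tightly than a secondary one. The forecaster assumed that the arrival at C2 would contribute no difference between the members. It also thought that the additional substitution of the new double bond would be partly felt at the transition state.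

For the energies a convention is needed: unless something else is named, an energy here is an electronic energy at B3LYP-D3/TZVP in the gas phase, and a barrier is counted from the reactant as the data set optimised it on its own. The energies are the RGD1 data set's own, at B3LYP-D3/TZVP; the set assigned each saddle point to its reaction with a trained classifier and reports no path followed from any of them at a DFT level; bond orders and charges are ours, at B3LYP-D3(BJ)/def2-SVP on the data set's geometries. The calculation gives the following for the pair: the barrier in electronic energy at B3LYP-D3/TZVP in the gas phase (above the reactant as the data set optimised it on its own) of the methyl member and that of the hydrogen member lie 0.9 kcal/mol apart, which counts as about the same. On the two barriers: the blind forecast that the methyl member would have the lower barrier does not hold: the barrier in electronic energy at B3LYP-D3/TZVP in the gas phase (above the reactant as the data set optimised it on its own) for the hydrogen member, 47.4 kcal/mol, and that for the methyl member, 48.3 kcal/mol, are about the same.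

The two saddle points can then be set side by side, with the note that bond orders are Wiberg bond orders in the IAO basis and charges are IAO charges, at B3LYP-D3(BJ)/def2-SVP on the data set's geometries. The group that varies stands on C8. The bond to ask about next is C8-O9, and the calculation finds that C8-O9 at the transition state of the hydrogen member, 2.21 Å, is shorter than that bond at the transition state of the methyl member, 2.27 Å. On the atom itself, the charge on C8 at the transition state of the hydrogen member, 0.01 e, is more negative than that at the transition state of the methyl member, 0.16 e. At the other side of the allyl unit, the two members are about the same in the C2-O9 distance, the charge on C2 and the charge on O9, all at the transition state.

Within each member the two carbon-oxygen contacts can be compared. For one, C2-O9 at the transition state of the hydrogen member, 2.23 Å, and C8-O9, 2.21 Å, are about the same, and at the transition state of the hydrogen member, C8-O9 is further along than C2-O9. For the other, C2-O9 at the transition state of the methyl member, 2.20 Å, is shorter than C8-O9, 2.27 Å, and at the transition state of the methyl member, C8-O9 is further along than C2-O9. As to its position, the transition state is central in both members. For the two sides of the step the calculation finds that the reaction energy in electronic energy at B3LYP-D3/TZVP in the gas phase (between the molecules of the two sides, each as the data set optimised it on its own) for the hydrogen member, 1.0 kcal/mol, is higher than that for the methyl member, -1.5 kcal/mol.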